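`Fc1ccc([C@@H:3]2[CH2:1][CH:9]=[N:6]2)cc1>>Fc1ccc(/[CH:3]=[N:6]/[CH:9]=[CH2:1])cc1`

`C[Si](C)(C)C[C@@H:3]1[CH2:1][CH:9]=[N:6]1>>C[Si](C)(C)C/[CH:3]=[N:6]/[CH:9]=[CH2:1]`

The two reactions drawn here belong to one class: read from left to right, each is a four-electron ring opening of a 1-azetine.

In both reactions the reacting core is the same four-membered ring of three carbons and one nitrogen: C3 is bonded to C1 and N6, C1 is a methylene joined to C9, and C9 carries one hydrogen and a double bond to N6. The ring opens at one bond: C1-C3 breaks, and no new bond joins atoms that were apart. The other three ring bonds remain and change their drawn type. C1-C9 rises to a double bond, N6-C3 rises to a double bond, and C9-N6 drops to a single bond. The one group that is changed sits on C3, an atom that loses a bond in the opening. In the 4-fluorophenyl member, C3 carries a benzene ring directly, with fluorine on the ring carbon opposite the point of attachment. In the (trimethylsilyl)methyl member, C3 carries a methylene group whose carbon is bonded to a silicon atom bearing three methyl groups. Each product is an open-chain imine with a vinyl group on N6 and, on C3, the group of its member.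

Either member's barrier starts from the reactant at its lowest located minimum; no lower barrier is named where the two lie within 1.0 kcal/mol; the geometries come from B3LYP-D3(BJ)/def2-SVP for both levels; electronic energy and the gas phase apply to every barrier here. The barriers at B3LYP/def2-SVP are 25.3 kcal/mol for the 4-fluorophenyl member and 27.8 kcal/mol for the (trimethylsilyl)methyl member; between the two lies a gap of 2.5 kcal/mol, the 4-fluorophenyl member being the lower. At B3LYP-D3(BJ)/def2-SVP, the 4-fluorophenyl member has a barrier of 25.5 kcal/mol and the (trimethylsilyl)methyl member one of 28.1 kcal/mol; the 4-fluorophenyl member's is the lower by 2.6 kcal/mol. Going from B3LYP/def2-SVP to B3LYP-D3(BJ)/def2-SVP, the barrier of the 4-fluorophenyl member moves by +0.2 kcal/mol, that of the (trimethylsilyl)methyl member by +0.3 kcal/mol: the gap (the (trimethylsilyl)methyl member's barrier less the 4-fluorophenyl member's) goes from +2.5 kcal/mol to +2.6 kcal/mol and so moves by 0.1 kcal/mol. Taking the counted pairs of the class together, 399 pairs of 336 reactions, the same change of level moves a barrier by 0.3 kcal/mol in the median and a pair's gap by 0.2 kcal/mol, sizes without sign; eight of ten gaps move by 0.8 kcal/mol or less; among the 266 pairs with a called gap at B3LYP/def2-SVP the order is the same at B3LYP-D3(BJ)/def2-SVP for 254, the other way round for none and too close to call for 12; the count takes in this pair too. Where a further pair of the class comes in, the gap at B3LYP-D3(BJ)/def2-SVP is estimated as the gap at B3LYP/def2-SVP, plus or minus 0.8 kcal/mol in eight cases of ten; a single barrier moves further, though by less than twice as much: 0.3 kcal/mol in the median against 0.2 kcal/mol; what is counted is what the change of level does to a pair's gap, not the error of either level. With 0.1 kcal/mol, the move of this pair's gap lies within the allowance of 0.8 kcal/mol; the pair's order holds: the 4-fluorophenyl member has the lower barrier at B3LYP/def2-SVP and at B3LYP-D3(BJ)/def2-SVP.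

How often such an estimate holds was counted on some computed cases of the class; for further cases it may hold less often.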